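`CS[C:7](=[S:4])[O:1][CH2:6]/[CH:8]=[CH:3]/OC(C)=O`

One bond has to be made, S4-C3, and one has to be broken, O1-C6, in the step drawn here: `CS[C:7](=[S:4])[O:1][CH2:6]/[CH:8]=[CH:3]/OC(C)=O>>CS[C:7]([S:4][C@@H:3](OC(C)=O)[CH:8]=[CH2:6])=[O:1]`. The step drawn here, read from left to right, is a [3,3] rearrangement of an O-allylic thiono compound to the S-allylic thiolo compound, drawn as one step. On the left, C7 carries a double bond to S4, a single bond to O1 and a methylthio group. O1 holds the chain through C6, and the double bond of that chain lies between C8 and C3, where the acetate group stands. Around the two main changes, C7-O1 rises to a double bond and S4-C7 drops to a single bond, while C6-C8 rises to a double bond and C8-C3 drops to a single bond. On the right, C3 carries S4 as well as the acetate group, and C6 is the methylene end of the new double bond.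

How high is the climb from reactant to saddle point? Which figure comes out when zero-point energy, enthalpy or free energy is quoted, and what happens when the method changes on the same geometries? What does a solvent do to it? Where does the path end?

A chemist starts with one plain figure. Here the level is ωB97M-V/def2-TZVP//B3LYP-D3(BJ)/def2-SVP in the gas phase, energies are told in electronic energy and a barrier is measured from the reactant at its lowest located minimum, save where something else is named. The calculation puts the climb at a barrier of 28.3 kcal/mol above the reactant at its lowest located minimum, in electronic energy at ωB97M-V/def2-TZVP//B3LYP-D3(BJ)/def2-SVP in the gas phase.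

With zero-point energy counted in, the same saddle point carries a barrier of 26.5 kcal/mol above the reactant at its lowest located minimum, in electronic energy with zero-point energy at ωB97M-V/def2-TZVP//B3LYP-D3(BJ)/def2-SVP in the gas phase. Enthalpy gives a barrier of 26.4 kcal/mol above the reactant at its lowest located minimum, in enthalpy at ωB97M-V/def2-TZVP//B3LYP-D3(BJ)/def2-SVP in the gas phase. The free energy of activation is the gap in free energy between the reactant and the saddle point, the quantity that tells how fast a step goes at a given temperature. For this step it comes to a barrier of 27.0 kcal/mol above the reactant at its lowest located minimum, in free energy (harmonic, 1 atm) at ωB97M-V/def2-TZVP//B3LYP-D3(BJ)/def2-SVP in the gas phase. With the low modes treated after Grimme, the figure is a barrier of 26.9 kcal/mol above the reactant at its lowest located minimum, in free energy (low modes after Grimme, 1 atm) at ωB97M-V/def2-TZVP//B3LYP-D3(BJ)/def2-SVP in the gas phase. The other standard state gives a barrier of 27.0 kcal/mol above the reactant at its lowest located minimum, in free energy (harmonic, 1 M) at ωB97M-V/def2-TZVP//B3LYP-D3(BJ)/def2-SVP in the gas phase, and with the Grimme treatment a barrier of 26.9 kcal/mol above the reactant at its lowest located minimum, in free energy (low modes after Grimme, 1 M) at ωB97M-V/def2-TZVP//B3LYP-D3(BJ)/def2-SVP in the gas phase.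

Now keep the geometries and swap the method. With the saddle point and the minima on both sides kept as optimised at B3LYP-D3(BJ)/def2-SVP, the barrier in electronic energy above the reactant at its lowest located minimum in the gas phase comes to 23.2 kcal/mol at B3LYP-D3(BJ)/def2-SVP, 30.3 kcal/mol at M06-2X/def2-TZVP, 25.5 kcal/mol at PBE0-D3(BJ)/def2-TZVP, 30.0 kcal/mol at ωB97X-D/def2-SVP and 28.3 kcal/mol at ωB97M-V/def2-TZVP. Set against the level of the geometry itself, in electronic energy in the gas phase, the change from B3LYP-D3(BJ)/def2-SVP to PBE0-D3(BJ)/def2-TZVP//B3LYP-D3(BJ)/def2-SVP raises the barrier, counted from the reactant at its lowest located minimum, by 2.3 kcal/mol. On the same footing, in electronic energy in the gas phase, the change from B3LYP-D3(BJ)/def2-SVP to ωB97X-D/def2-SVP//B3LYP-D3(BJ)/def2-SVP raises the barrier, counted from the reactant at its lowest located minimum, by 6.8 kcal/mol. The third comparison reads alike: in electronic energy in the gas phase, the change from B3LYP-D3(BJ)/def2-SVP to M06-2X/def2-TZVP//B3LYP-D3(BJ)/def2-SVP raises the barrier, counted from the reactant at its lowest located minimum, by 7.1 kcal/mol.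

Last come the continuum solvents, each in two models. Going from the gas phase to a conductor-like polarizable continuum model of toluene at B3LYP-D3(BJ)/def2-SVP, in electronic energy, lowers the barrier, counted from the reactant at its lowest located minimum, by 1.4 kcal/mol, and going from the gas phase to the SMD (solvation model based on density) continuum model of toluene at B3LYP-D3(BJ)/def2-SVP, in electronic energy, lowers the barrier, counted from the reactant at its lowest located minimum, by 1.3 kcal/mol. With the second solvent, going from the gas phase to a conductor-like polarizable continuum model of acetonitrile at B3LYP-D3(BJ)/def2-SVP, in electronic energy, lowers the barrier, counted from the reactant at its lowest located minimum, by 2.5 kcal/mol, and going from the gas phase to the SMD (solvation model based on density) continuum model of acetonitrile at B3LYP-D3(BJ)/def2-SVP, in electronic energy, lowers the barrier, counted from the reactant at its lowest located minimum, by 2.7 kcal/mol.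

That leaves the far end of the path. The step ends with a reaction energy of -7.8 kcal/mol between the minima at the two ends of the path, in electronic energy at ωB97M-V/def2-TZVP//B3LYP-D3(BJ)/def2-SVP in the gas phase. The same two minima show a reaction energy of -5.7 kcal/mol between the minima at the two ends of the path, in electronic energy at B3LYP-D3(BJ)/def2-SVP in the gas phase.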